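`C/[CH:4]=[S+:8]/[O-:2].C[C:1]#[C:3]C`

Two bonds have to be made here, C4-C1 and O2-C3. The whole change, as drawn, is `C/[CH:4]=[S+:8]/[O-:2].C[C:1]#[C:3]C>>C[C@@H:4]1[S:8][O:2][C:3](C)=[C:1]1C`. C4 and O2 sit on one partner, C1 and C3 on the other. C4-S8 drops to a single bond and C1-C3 drops to a double bond. No bond breaks outright, and no atom leaves.

Look at what goes into the flask. In `C/[CH:4]=[S+:8]/[O-:2]`, C4 carries a methyl group and a hydrogen and is double-bonded to S8. S8 has a formal plus charge and holds O2, which has a formal minus charge. The other partner, `C[C:1]#[C:3]C`, is a plain triple bond between C1 and C3, with a methyl group on each of those carbons. The product, `C[C:3]1=[C:1](C)[C@H:4](C)[S:8][O:2]1`, is a five-membered ring running C4, S8, O2, C3, C1 and back to C4. It has no formal charges left and a methyl group on each of its three carbons.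

Anyone planning to build this ring in one operation wants three answers from the calculation. How high is the climb? Where on the path does the transition state lie? And where along the path does each new bond reach the midpoint of its change?

Two conventions come into play from here on. For the energies, unless something else is named, an energy here is an electronic energy at B3LYP-D3(BJ)/def2-SVP in the gas phase, and a barrier is counted from the complex of the two partners. For the bonds, the bond orders are of Wiberg's kind, in the IAO basis and the charges are IAO charges.

Now we walk along the path from the partners, starting with the position of the top. Here, the transition state lies at 38% of the stretch of the path in which the bonds change. At the transition state the reacting atoms form a ring of five atoms. The things to look at there are the two contacts, C4 to C1 and O2 to C3. At 38% of the stretch of the path in which the bonds change the electronic energy at B3LYP-D3(BJ)/def2-SVP in the gas phase is 19.9 kcal/mol above the complex of the two partners, with C4-C1 at 2.22 Å (bond order 0.35), O2-C3 at 2.19 Å (0.27). Judged by how far the bond changes have come, the transition state is early.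

That top sets the price of the step, which carries a 19.9 kcal/mol barrier in electronic energy above the complex of the two partners at B3LYP-D3(BJ)/def2-SVP in the gas phase. Beside it stands a 27.1 kcal/mol barrier in electronic energy above the complex of the two partners at ωB97M-V/def2-TZVP//B3LYP-D3(BJ)/def2-SVP in the gas phase.

Now the two new bonds, each on its own. Here, C4-C1 is half changed at 47% of the stretch of the path in which the bonds change, and O2-C3 is half changed at 57% of that stretch. As for the profile as a whole, the path has a single stage.

The remaining place to inspect is the product end, with the ring closed and both new bonds in place. In the closed ring, at 100% of the stretch of the path in which the bonds change the electronic energy at B3LYP-D3(BJ)/def2-SVP in the gas phase is 38.3 kcal/mol below the complex of the two partners, with C4-C1 at 1.58 Å (bond order 0.96), O2-C3 at 1.44 Å (0.98).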